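The question: for the step `[CH3:2][C:5](C)(C)[O:8][C:6](=[O:9])N(CCC)C=C1C(CC(CC1=O)(C)C)=O>>CCCN([C:6](=[O:8])[OH:9])C=C1C(CC(CC1=O)(C)C)=O.[CH2:2]=[C:5](C)C`, how high is the barrier, and what lengths do O9-H2 and O8-C5 have at the saddle point?

A forecaster saw these structures, the bonds that change, the level, the medium and the question, and it saw no number of the calculation. The drawing shows a loss of isobutene from a tert-butyl carbamate. In the reactant, C6 bears the doubly bonded O9 and the singly bonded O8. O8 is joined to the tertiary carbon C5, and its methyl carbon C2 bears H2. The nitrogen also carries a propyl group and a carbon joined by a double bond to a six-membered ring with two ketone groups. In the products O9-H2 is a new bond, O8-C5 and C2-H2 are lost, C6-O9 drops to a single bond, and C6-O8 and C5-C2 each rise to a double bond.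

The forecaster pictured O9 pulling H2 from C2 in one concerted act with the breaking of O8-C5. It reasoned that the tertiary carbon C5 could carry much positive charge, so O8-C5 should stretch ahead of the proton transfer. The forecaster pictured the transition state as a cation paired with an anion. It reasoned that the nitrogen would share its lone pair with the diketone unit and give less to the carbonyl. That should make O9 less basic, but it should also make the departing unit a better leaving group. The forecaster judged that the leaving-group effect should win slightly since heterolysis of the carbon-oxygen bond should lead. The barrier should then lie a little under that of a simple dialkyl carbamate. In the gas phase the forecaster expected no help for the ion-pair character, so the electronic barrier should be high. The forecaster reasoned that the free energy barrier should lie under the electronic one because the transition state should be loose and stiff reactant bonds should soften. For O8-C5 the forecaster expected a strong stretch from advanced ionization. For O9-H2 it expected a hydrogen transfer under way and incomplete.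

The neural network potential OrbMol v2 yielded both energies and geometries. The potential approximates ωB97M-V/def2-TZVPD. A small network trained on similar steps at the potential's target DFT level corrected the electronic energies. Gas-phase free energy (Grimme's treatment of low modes, 298 K, 1 atm) is meant, counted from the minimum on the reactant side.

For this step the calculation arrives at a barrier that comes to 33.5 kcal/mol. The blind guess of 33.0 kcal/mol for the barrier lies 0.5 kcal/mol under the calculated value. The overall balance of the step comes to an energy of reaction of 9.4 kcal/mol, from start to end of the path, the products staying together as one complex. A single starting conformer stands behind the barrier.

Now the breaking carbon-oxygen bond: the optimised structures give O8-C5 at 1.47 Å at the reactant end of the path, set against an O8-C5 distance of 2.27 Å at the saddle. The forecast of 2.40 Å for O8-C5 is 0.13 Å longer than the calculated value. Likewise, a C2-H2 distance of 1.09 Å in the path's first minimum stands beside C2-H2 of length 1.24 Å at the transition state.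

GFN2-xTB gave the Wiberg bond orders. The three bonds drawn as forming or breaking carry an O8-C5 bond order of 0.15 at the saddle, a C2-H2 bond order of 0.55 and an O9-H2 bond order of 0.26. Around C6 stand a C6-O9 bond order of 1.39 and a C6-O8 bond order of 1.51, and the new alkene bond shows a C5-C2 bond order of 1.37.

The bond to the transferred hydrogen remains: the computed structures have O9-H2 of length 0.98 Å at the path's product end, set against an O9-H2 distance of 1.43 Å at the saddle point. The forecast of 1.28 Å for O9-H2 is 0.15 Å shorter than the calculated value. Thermal terms were taken from the uncorrected potential.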